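Which bonds does the step `c1c[cH:2][n:1][n:5][cH:4]1.C[C:3]#[C:7]CO>>C[c:3]1[cH:4]cc[cH:2][c:7]1CO.[N:5]#[N:1]` make and break, and what are the molecules on its two sides? The bonds to be made are C4-C3 and C2-C7, and the bonds to be broken are C4-N5 and N1-C2. The step drawn here, read from left to right, is a Diels-Alder reaction of a triazine or pyridazine with an alkyne in which dinitrogen leaves in the same kinetic step. From the saddle point the path followed at this level leads down to the aromatic ring and dinitrogen and passes the bicyclic adduct's geometry without stopping at a minimum. On the left stands pyridazine, `c1c[cH:2][n:1][n:5][cH:4]1`, a six-membered ring of four carbons and two nitrogens, with N1 and N5 as neighbours. C2 is bonded to N1 and C4 to N5, and each of these two carbons carries one hydrogen. Beside it stands the alkyne `C[C:3]#[C:7]CO`, an open chain in which a triple bond joins C3 and C7. C3 carries a methyl group, and C7 carries a hydroxymethyl group, the alcohol end of the chain. The right side holds two molecules. One product, `C[c:3]1[cH:4]cc[cH:2][c:7]1CO`, is a benzene ring whose six atoms are C3, C7, C2, C4 and the two unlabelled carbons that link C2 to C4. Its methyl and hydroxymethyl groups stand on neighbouring ring carbons, and C3-C7 is a ring bond there. The other product, `[N:5]#[N:1]`, is dinitrogen, N5 and N1 joined by a triple bond. The comparison is of electronic energies in the gas phase; reaction energies are differences between the separate, relaxed molecules of the two sides; the geometries come from B3LYP-D3(BJ)/def2-SVP and stay the same at both levels. This step's reaction energy is -91.9 kcal/mol at B3LYP/def2-SVP and -96.5 kcal/mol at B3LYP-D3(BJ)/def2-SVP: a shift of -4.6 kcal/mol. Within the class, over 156 counted steps, shifts run from -5.6 kcal/mol to -2.8 kcal/mol in eight cases of ten, with a median of -3.9 kcal/mol; this step, one of those counted, lies inside that span. With a further step of this class in hand, the class's rule gives its reaction energy at B3LYP-D3(BJ)/def2-SVP as the one at B3LYP/def2-SVP less 3.9 kcal/mol, with a margin of 1.7 kcal/mol (how far the span above reaches from its median); it is the shift's spread that the margin measures: how near either level comes to the true value is another matter. On this step: -91.9 kcal/mol less 3.9 kcal/mol gives -95.8 kcal/mol, against -96.5 kcal/mol at B3LYP-D3(BJ)/def2-SVP; the difference, 0.7 kcal/mol, is inside the margin.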